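What sits on the atoms that must react? The azide `COC(=O)[N:8]=[N+:9]=[N-:5]` carries an ester group on N8, while N5 at its other end is a bare terminal nitrogen. The alkyne `CCOC(=O)C[C:4]#[CH:3]` has a hydrogen on C3, and C4 bears a methylene that leads on to a second ester group. Two bonds must form between these molecules, and they can be paired in two ways. The substituted carbon at substituted nitrogen path closes N8-C4 and N5-C3: `COC(=O)[N:8]=[N+:9]=[N-:5].CCOC(=O)C[C:4]#[CH:3]>>CCOC(=O)C[c:4]1[n:8](C(=O)OC)[n:9][n:5][cH:3]1`. The substituted carbon at terminal nitrogen path closes N8-C3 and N5-C4: `COC(=O)[N:8]=[N+:9]=[N-:5].CCOC(=O)C[C:4]#[CH:3]>>CCOC(=O)C[c:4]1[n:5][n:9][n:8](C(=O)OC)[cH:3]1`. Each product is a ring of five atoms, three nitrogens and two carbons. In `CCOC(=O)C[c:4]1[cH:3][n:5][n:9][n:8]1C(=O)OC` the ester-bearing N8 stands next to C4 with its methylene arm. In `CCOC(=O)C[c:4]1[cH:3][n:8](C(=O)OC)[n:9][n:5]1` N8 stands next to C3 and its hydrogen.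

What could be foreseen from the drawings alone? The forecaster reasoned that the ester group on N8 would pull electron density out of the azide. It expected the alkyne to act as the electron-rich partner. The forecaster reasoned that the filled orbital of the triple bond and the empty orbital of the azide would dominate the approach. It pictured the larger lobes on N8 and C3, mistakenly in the case of the azide, whose empty orbital has its larger lobe on the terminal N5, and from that picture it paired N8 with C3 and N5 with C4. The forecaster argued that the other pairing would force the two substituents to pass each other on neighbouring ring atoms. The forecaster expected that the substituted carbon at terminal nitrogen path would have the lower barrier. The forecaster guessed a size for the gap as well.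

Unless something else is named, barriers are counted from the separated molecules and given in electronic energy, in the gas phase, at ωB97M-V/def2-TZVP//B3LYP-D3(BJ)/def2-SVP. The blind forecast that the substituted carbon at terminal nitrogen path would have the lower barrier does not hold: the barrier in electronic energy above the separated molecules at ωB97M-V/def2-TZVP//B3LYP-D3(BJ)/def2-SVP in the gas phase on the substituted carbon at terminal nitrogen path, 20.2 kcal/mol, is higher than that on the substituted carbon at substituted nitrogen path, 17.4 kcal/mol. On the size of the gap, the blind forecast of 2.5 kcal/mol for the gap by which the substituted carbon at terminal nitrogen path would lie below the other, both barriers taken in electronic energy above the separated molecules at ωB97M-V/def2-TZVP//B3LYP-D3(BJ)/def2-SVP in the gas phase, came out 5.3 kcal/mol too large.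

What does the calculation say of that gap directly? The barrier in electronic energy above the separated molecules at ωB97M-V/def2-TZVP//B3LYP-D3(BJ)/def2-SVP in the gas phase of the substituted carbon at substituted nitrogen path lies 2.8 kcal/mol below that of the substituted carbon at terminal nitrogen path. The substituted carbon at substituted nitrogen path is favoured over the substituted carbon at terminal nitrogen path, of the paths computed.

What, then, separates the two transition states? A sceptic needs the terms defined, then the geometry. By bond order is meant the Wiberg bond order in the IAO basis, by charge the IAO charge, at B3LYP-D3(BJ)/def2-SVP. Start with the forming bonds on each path. N5-C3 at the transition state of the substituted carbon at substituted nitrogen path, 2.11 Å, is shorter than N8-C4, 2.24 Å. N8-C3 at the transition state of the substituted carbon at terminal nitrogen path, 2.19 Å, and N5-C4, 2.17 Å, are about the same. Does that equal length also mean equal progress? N5-C4 and N8-C3 are about equally far along at the transition state of the substituted carbon at terminal nitrogen path. And where do these saddle points stand along the reaction? The transition state is early in both paths.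

Could the products themselves separate the paths? The reaction energy in electronic energy between the separate, relaxed molecules of the two sides at ωB97M-V/def2-TZVP//B3LYP-D3(BJ)/def2-SVP in the gas phase on the substituted carbon at terminal nitrogen path, -69.8 kcal/mol, and that on the substituted carbon at substituted nitrogen path, -69.9 kcal/mol, are about the same.

Next come the charges, starting with the atom that carries the ester group. The charge on N8 at the transition state of the substituted carbon at terminal nitrogen path, -0.22 e, and that at the transition state of the substituted carbon at substituted nitrogen path, -0.23 e, are about the same. The alkyne carbons remain to be checked. At C4 the calculation has a charge of 0.04 e on C4 at the transition state of the substituted carbon at substituted nitrogen path, beside a charge of -0.03 e on C4 at the transition state of the substituted carbon at terminal nitrogen path. At C3 it has a charge of -0.22 e on C3 at the transition state of the substituted carbon at substituted nitrogen path, beside a charge of -0.16 e on C3 at the transition state of the substituted carbon at terminal nitrogen path.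

One check remains: how far does the gap hang on the method used for the energies? The barrier in electronic energy above the separated molecules at B3LYP-D3(BJ)/def2-SVP in the gas phase on the substituted carbon at terminal nitrogen path, 13.1 kcal/mol, is higher than that on the substituted carbon at substituted nitrogen path, 9.4 kcal/mol.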